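Which bonds have to be made and broken in the step `C[C:6](=[CH2:1])[C:4](c1cccc(C#N)c1)=[N+:2]=[N-:9]>>C[C:6]1=[C:4](c2cccc(C#N)c2)[N:2]=[N:9][CH2:1]1`, between which labelled atoms, and how does this step stand within its class?

As drawn, from left to right, this step is a 1,5-electrocyclisation of a vinyldiazo compound to a 3H-pyrazole.

C1-N9 forms, and this new bond joins the methylene carbon C1 to the terminal nitrogen N9. No bond breaks as drawn. C1-C6 and C4-N2 each drop to a single bond, and C6-C4 rises to a double bond.

The reactant is an open-chain diazo compound. Its diazo group stands on C4 and runs through N2, with a formal positive charge, to N9, with a formal negative charge. C4 also bears a phenyl ring with a cyano group meta to the point of attachment, and its remaining bond goes to C6. C6 carries a methyl group and the double bond to C1, which bears two hydrogens.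

The product is a five-membered ring with no formal charges. In this ring, C1 is a methylene carbon lying between N9 and C6. The methyl group stands on C6, the cyanophenyl group stands on C4, and N2 and N9 are joined by a double bond, with N2 bonded to C4.

One set of geometries, optimised at B3LYP-D3(BJ)/def2-SVP, serves both levels; electronic energies in the gas phase are used throughout; a reaction energy is the difference between the reactant and the product, each at its lowest located minimum.

This step's reaction energy is -13.1 kcal/mol at M06-2X/def2-TZVP and -16.8 kcal/mol at ωB97M-V/def2-TZVP, a shift of -3.7 kcal/mol.

Within the class, over 97 counted steps, shifts run from -4.5 kcal/mol to -3.5 kcal/mol in eight cases of ten, with a median of -3.8 kcal/mol; this step, one of those counted, lies inside that span.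

Given a further step of the class, the reaction energy at ωB97M-V/def2-TZVP is estimated as the one at M06-2X/def2-TZVP less 3.8 kcal/mol, allowing 0.7 kcal/mol, that span's farthest reach from its median; the margin tells how well the one level can stand in for the other in this class, not how accurate either is.

Applied to this step, the rule turns -13.1 kcal/mol into -16.9 kcal/mol (less 3.8 kcal/mol); the value computed at ωB97M-V/def2-TZVP is -16.8 kcal/mol; the difference, 0.1 kcal/mol, is inside the margin.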